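`CO[C:6](=[O:1])[N-:8][N+:4]#[C:5]c1ccc(Br)cc1`

Two groups flank the reacting atoms in this drawing: a methoxycarbonyl group on N8 and a para-bromophenyl ring on C5, in `CO[C:6](=[O:1])[N-:8][N+:4]#[C:5]c1ccc(Br)cc1>>CO[c:6]1[o:1][c:5](-c2ccc(Br)cc2)[n:4][n:8]1`. As drawn, from left to right, this step is a ring closure of an N-acyl nitrile imine to a 1,3,4-oxadiazole. The ring closes through the carbonyl oxygen of the alkoxycarbonyl group on nitrogen, not through that group's alkoxy oxygen. The left-hand molecule carries a formal minus charge on N8 and a formal plus charge on N4, and the two charges cancel, leaving it neutral overall. N4 is tied to C5 by a triple bond, and C5 has two neighbours there: N4 and the aryl ring. C6 is the carbonyl carbon, holding the methoxy oxygen, the doubly bonded O1 and N8. The right-hand molecule is a neutral five-membered ring made up of O1, C5, N4, N8 and C6, with no formal charge on any atom. The one new bond is C5-O1, which closes the ring. No bond is gone outright. Written with alternating bonds in the ring, C6-O1 drops to a single bond and N8-C6 rises to a double bond. The triple bond C5-N4 of the left-hand side appears as a double bond on the right-hand side. Each reaction energy is taken between the reactant and the product, each at its lowest located minimum; the energies are electronic, in the gas phase; the two levels differ in how the energy is computed, not in the structures: the geometries are those of B3LYP-D3(BJ)/def2-SVP. From B3LYP-D3(BJ)/def2-SVP to B3LYP-D3(BJ)/def2-TZVP this step's reaction energy goes from -22.5 kcal/mol to -21.2 kcal/mol: a shift of +1.3 kcal/mol. Over 134 counted steps of this class, the median shift is +0.9 kcal/mol, with eight of ten between +0.1 kcal/mol and +1.4 kcal/mol; among those counted, this step lies inside that span. Given a further step of the class, add 0.9 kcal/mol to the value at B3LYP-D3(BJ)/def2-SVP, and the result estimates that step's reaction energy at B3LYP-D3(BJ)/def2-TZVP, usually to within 0.8 kcal/mol, that span's farthest reach from its median; the margin is on the shift between the two levels alone, not on how accurate either level is. Worked on this step, -22.5 kcal/mol plus 0.9 kcal/mol makes -21.6 kcal/mol; at B3LYP-D3(BJ)/def2-TZVP the calculation gives -21.2 kcal/mol, 0.4 kcal/mol away, inside the margin.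

How often such an estimate holds was counted on some computed cases of the class; for further cases it may hold less often.

On the same geometries the more reliable ωB97M-V/def2-TZVP gives this step a reaction energy of -31.4 kcal/mol.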